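Notes to self on the ring opening of `C=[C:1]1[O:9][C:6](=O)[N:5]1N`. As drawn, the molecule is a ring of four atoms: C1, O9, C6 and N5. C1 carries a methylene group outside the ring through a double bond. C6 carries a carbonyl oxygen outside the ring. N5 carries an amino group. O9 has nothing but its two ring neighbours, C1 and C6.

With labels the whole step is `C=[C:1]1[O:9][C:6](=O)[N:5]1N>>C=[C:1]=[O:9].N[N:5]=[C:6]=O`. Two ring bonds go. N5-C1 breaks and C6-O9 breaks. The other two ring bonds stay and hold each fragment in one piece. C1-O9 rises to a double bond, which leaves `C=C=O`. N5-C6 rises to a double bond, which leaves `N[N:5]=[C:6]=O`, with the amino group still on N5. At the saddle point the reacting atoms form a ring of four atoms.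

Bookkeeping on the geometries: the saddle point and the minima on both sides were optimised at B3LYP-D3(BJ)/def2-SVP. Every other level named below is a single point on those structures.

Questions I want answered. How high is the barrier at the geometry's own level? What does each of the other levels give for it? What is the reaction energy at each level? By how much does each level differ from the geometry's own?

Convention for everything that comes now: unless something else is named, an energy here is an electronic energy at B3LYP-D3(BJ)/def2-SVP in the gas phase, and a barrier is counted from the minimum at the reactant end of the path.

Barriers, going through the levels by name: on the geometries optimised at B3LYP-D3(BJ)/def2-SVP, the saddle point's and those of the minima on both sides, the barrier in electronic energy above the minimum at the reactant end of the path in the gas phase comes to 33.5 kcal/mol at B3LYP-D3(BJ)/def2-SVP, 34.3 kcal/mol at B3LYP/def2-SVP, 34.4 kcal/mol at M06-2X/def2-TZVP and 33.8 kcal/mol at ωB97M-V/def2-TZVP.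

Reaction energies next, same order of levels. The geometry's own level has a reaction energy in electronic energy between the minima at the two ends of the path at B3LYP-D3(BJ)/def2-SVP in the gas phase that comes to 12.5 kcal/mol. The single point beside it yields a reaction energy in electronic energy between the minima at the two ends of the path at B3LYP/def2-SVP//B3LYP-D3(BJ)/def2-SVP in the gas phase that comes to 12.1 kcal/mol. Then comes a reaction energy in electronic energy between the minima at the two ends of the path at M06-2X/def2-TZVP//B3LYP-D3(BJ)/def2-SVP in the gas phase that comes to 13.2 kcal/mol. The remaining single point has a reaction energy in electronic energy between the minima at the two ends of the path at ωB97M-V/def2-TZVP//B3LYP-D3(BJ)/def2-SVP in the gas phase that comes to 13.5 kcal/mol.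

Now the shifts of the barrier, one level at a time. Set against B3LYP-D3(BJ)/def2-SVP, B3LYP/def2-SVP//B3LYP-D3(BJ)/def2-SVP moves the barrier, counted from the minimum at the reactant end of the path, by 0.9 kcal/mol, which counts as about the same, both in electronic energy in the gas phase. Set against B3LYP-D3(BJ)/def2-SVP, M06-2X/def2-TZVP//B3LYP-D3(BJ)/def2-SVP moves the barrier, counted from the minimum at the reactant end of the path, by 1.0 kcal/mol, which counts as about the same, both in electronic energy in the gas phase. Set against B3LYP-D3(BJ)/def2-SVP, ωB97M-V/def2-TZVP//B3LYP-D3(BJ)/def2-SVP moves the barrier, counted from the minimum at the reactant end of the path, by 0.4 kcal/mol, which counts as about the same, both in electronic energy in the gas phase.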